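Start with what sits on the reacting atoms, as drawn: `[CH2:9]=[N+:6]=[N-:4].COc1ccc(S(=O)(=O)[C:1]#[N:7])cc1>>COc1ccc(S(=O)(=O)[C:1]2=[N:7][N:4]=[N:6][CH2:9]2)cc1`. As drawn, from left to right, this step is a 1,3-dipolar cycloaddition of a diazo compound to a nitrile.

The diazo partner, `[CH2:9]=[N+:6]=[N-:4]`, is diazomethane. Its carbon C9 carries two hydrogens and a double bond to N6. N6 bears the formal plus charge, and N4, at the end of the chain, bears the formal minus charge. The nitrile partner, `COc1ccc(S(=O)(=O)[C:1]#[N:7])cc1`, has its carbon C1 joined straight to the sulfur of a sulfonyl group, and a triple bond runs from C1 to N7, which has no other neighbour. The sulfur also carries two oxygens and a benzene ring, and that ring has a methoxy group on the carbon opposite the sulfur.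

The product, `COc1ccc(S(=O)(=O)[C:1]2=[N:7][N:4]=[N:6][CH2:9]2)cc1`, is one molecule built from these two, with no atom lost. Two bonds are new: C9-C1 joins the two carbons, and N4-N7 joins the two nitrogen ends. They close a five-membered ring of C1, N7, N4, N6 and C9, with three nitrogens in a row and two carbons. C9-N6 drops to a single bond. C1-N7 drops from a triple to a double bond. The formal charges on N6 and N4 are gone, and the product is drawn with no charges. C9 is now a ring methylene group lying between C1 and N6. C1 now has three neighbours: the sulfur, N7 and C9.

Only the level of the energy changes: the geometries are those of B3LYP-D3(BJ)/def2-SVP; by reaction energy is meant the difference between the separate, relaxed molecules of the two sides; electronic energies in the gas phase are used throughout. At B3LYP-D3(BJ)/def2-SVP this step's reaction energy is -21.5 kcal/mol; at ωB97M-V/def2-TZVP it is -23.9 kcal/mol: the reaction energy shifts by -2.4 kcal/mol. Among the 63 steps counted for this class, the median shift is -2.8 kcal/mol, with eight of ten between -4.2 kcal/mol and -0.4 kcal/mol; among those counted, this step lies inside that span. Given a further step of the class, its reaction energy at B3LYP-D3(BJ)/def2-SVP less 2.8 kcal/mol stands for the one at ωB97M-V/def2-TZVP, usually to within 2.4 kcal/mol, as far as that span reaches from the median; such a margin covers the move from one level to the other and says nothing of the error left at the second. This step by the rule: -21.5 kcal/mol less 2.8 kcal/mol comes to -24.3 kcal/mol; at ωB97M-V/def2-TZVP the calculation gives -23.9 kcal/mol, a gap of 0.4 kcal/mol, inside the margin.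

How often such an estimate holds was counted on some computed cases of the class; for further cases it may hold less often.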